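The forecaster looked at the two structures and thought the charged ring would be a reactive molecule, and that the triple bond would be a reasonable thing for it to attack. The step as drawn is `O=C1CC[N+:6](=[CH2:4])[N-:3]1.C[C:5]#[C:8]c1ccoc1>>C[C:5]1=[C:8](c2ccoc2)[N:3]2C(=O)CC[N:6]2[CH2:4]1`. The step drawn here, read from left to right, is a 1,3-dipolar cycloaddition of an azomethine imine to an alkyne. Partner A is `[CH2:4]=[N+:6]1CCC(=O)[N-:3]1`, which bears N3, C4 and N6, and partner B is `C[C:5]#[C:8]c1ccoc1`, which bears C5 and C8.

The ring of partner A has five atoms. In partner A, C4 is a methylene end doubly bonded to the positively charged N6, and N3 carries the negative charge beside the carbonyl group. In partner B, C5 bears a methyl group and C8 bears the furan ring. Two bonds form, C4-C5 and N3-C8, while C4-N6 drops to a single bond and C5-C8 to a double bond. The product keeps the carbonyl group, the methyl group and the furan ring, and N3 stays bonded to N6.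

The forecaster reasoned that C4 would be the softer, more carbon-like end of the dipole and would lead the bond making. It thought the carbonyl group next to N3 would make that nitrogen the weaker end. The forecaster argued, mistakenly, that the furan ring on C8 should steady positive character growing on C5 through conjugation across the triple bond, when in fact the ring would steady such character on C8 itself. It concluded that C4-C5 would be substantially advanced and that N3-C8 would stay long. The forecaster judged that an internal alkyne with a donor aryl group would be less activated than an electron-poor one. It reasoned that losing the straight line of the alkyne would cost energy, and that both costs would weigh on the barrier. The forecaster expected both forming bonds to remain well beyond their final lengths with only moderate pyramidalization. It concluded that the transition state would be central.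

Now to the calculation, and to what a synthetic chemist asks of any saddle point: where do the two new bonds stand? The optimised saddle point has a single imaginary frequency of 361i cm-1. It also has a C4-C5 distance of 2.09 Å at the transition state. The forecast of 2.20 Å for C4-C5 proved 0.11 Å too long, which counts as a hit. The second new bond comes in at an N3-C8 distance of 2.51 Å. The forecast of 2.60 Å for N3-C8 proved 0.09 Å too long, which counts as a hit. The path ends with a C4-C5 distance of 1.51 Å at the product end of the path and an N3-C8 distance of 1.41 Å.

Distances tell part of the story, and bond orders tell how much bonding is really there. The charges are IAO charges and the bond orders are of Wiberg's kind, in the IAO basis, at B3LYP-D3(BJ)/def2-SVP. The new bonds appear as C4-C5 with a bond order of 0.38 at the transition state and N3-C8 with a bond order of 0.19. The bonds of the starting molecules stand at C4-N6 with a bond order of 1.37 and C5-C8 with a bond order of 2.36. How far has each new bond come? C4-C5 has covered 38% of the way to its product bond order, and N3-C8 has covered 18% of the way to its product bond order. C4-C5 makes up 85% of the stretching of the two forming bonds in the imaginary mode, and N3-C8 makes up 15% of the stretching of the two forming bonds in the imaginary mode. On average the two forming bonds stand at 28% of their change in bond order at the transition state, with a synchronicity of 0.64 at the transition state. The blind forecast that the transition state would be central does not hold: this is an early transition state.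

What about the frontier orbitals of the two starting molecules? Partner A has the HOMO of partner A at -6.2 eV at B3LYP-D3(BJ)/def2-SVP and the LUMO of partner A at -1.7 eV at B3LYP-D3(BJ)/def2-SVP. Partner B has the HOMO of partner B at -6.1 eV at B3LYP-D3(BJ)/def2-SVP and the LUMO of partner B at -0.3 eV at B3LYP-D3(BJ)/def2-SVP. Which pairing brings the orbitals closer? The gap from the HOMO of partner A to the LUMO of partner B at B3LYP-D3(BJ)/def2-SVP, 5.9 eV, is larger than the gap from the HOMO of partner B to the LUMO of partner A at B3LYP-D3(BJ)/def2-SVP, 4.4 eV. How much electron density has crossed between the partners at the saddle point? The computed structure carries a net charge of -0.02 e on partner A at the transition state and a net charge of 0.02 e on partner B at the transition state.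

Now for the energies. The level is B3LYP-D3(BJ)/def2-TZVP//B3LYP-D3(BJ)/def2-SVP in the gas phase, the energies are given in electronic energy and a barrier is counted from the separated molecules, unless something else is named. Across the whole step the calculation gives a reaction energy of -48.0 kcal/mol between the separate, relaxed molecules of the two sides, in electronic energy at B3LYP-D3(BJ)/def2-TZVP//B3LYP-D3(BJ)/def2-SVP in the gas phase. A chemist choosing a solvent will ask what the continuum models do to the climb. At B3LYP-D3(BJ)/def2-SVP, in electronic energy, the SMD (solvation model based on density) continuum model of toluene in place of the gas phase raises the barrier, counted from the separated molecules, by 2.8 kcal/mol. At B3LYP-D3(BJ)/def2-SVP, in electronic energy, the SMD (solvation model based on density) continuum model of acetonitrile in place of the gas phase raises the barrier, counted from the separated molecules, by 4.9 kcal/mol. That leaves the climb itself, method by method. With the saddle point and the minima on both sides kept as optimised at B3LYP-D3(BJ)/def2-SVP, the barrier in electronic energy above the separated molecules in the gas phase comes to 5.9 kcal/mol at B3LYP-D3(BJ)/def2-SVP, 14.4 kcal/mol at B3LYP/6-31G(d), 5.1 kcal/mol at B3LYP-D3(BJ)/6-31G(d), 8.9 kcal/mol at ωB97X-D/def2-SVP and 10.7 kcal/mol at B3LYP-D3(BJ)/def2-TZVP. The blind forecast of 18.0 kcal/mol for the barrier in electronic energy above the separated molecules at B3LYP-D3(BJ)/def2-TZVP//B3LYP-D3(BJ)/def2-SVP in the gas phase proved 7.3 kcal/mol too high.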